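Two bonds have to be broken in `O=[C:3]1[CH2:9][CH:1]=[C:4](F)[C@@H:5](c2ccccc2)[O:2]1>>O=[C:3]=[O:2].F/[C:4]([CH:1]=[CH2:9])=[CH:5]\c1ccccc1`: C9-C3 and C5-O2. No new connection has to be made between atoms: every other change sits on a bond that is already there. Take the reactant on its own, `O=[C:3]1[CH2:9][CH:1]=[C:4](F)[C@@H:5](c2ccccc2)[O:2]1`. It is a six-membered ring ester. The carbonyl carbon C3 carries the ring oxygen O2 and the methylene carbon C9; C9 is joined to C1; C1 is double-bonded to C4; C4 bears the fluorine and is joined to C5; and C5 bears a hydrogen and the phenyl group and is joined to O2, which completes the ring.

Now take the two bonds out of the drawing. C3 comes away with its carbonyl oxygen and with O2, and O2-C3 rises to a double bond, so C3 ends with a double bond to each of its two oxygens. That fragment is carbon dioxide, `O=C=O`. The four remaining carbons, C9, C1, C4 and C5, stay as one chain, the diene `[CH2:9]=[CH:1]/[C:4](F)=[CH:5]/c1ccccc1`. C9-C1 rises to a double bond, C4-C5 rises to a double bond, and C1-C4 drops to a single bond between them. Every one of the six ring bonds therefore changes. The fluorine stays on C4 and the phenyl group stays on C5. C5 is a stereocentre in the reactant and stops being one in the diene, where the phenyl group and the fluorine stand on the same side of C4-C5.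

For anyone holding this ring ester, the practical question is how much energy it takes to reach the saddle point on the way to these two products.

Each number in a solvent rests on single points at the gas-phase geometries, in electronic energy at B3LYP-D3(BJ)/def2-SVP, and is set against the gas phase; the barrier is counted from the minimum at the reactant end of the path; up to 0.5 kcal/mol counts as about the same. The calculation finds a barrier of 33.3 kcal/mol in the gas phase for this break-up of the ring. Acetonitrile lowers the barrier by 5.5 kcal/mol in the conductor-like model and lowers it by 4.4 kcal/mol in SMD. Toluene lowers the barrier by 2.9 kcal/mol in the conductor-like model and lowers it by 2.0 kcal/mol in SMD. Acetonitrile leaves the barrier 2.6 kcal/mol below where toluene leaves it, both in the conductor-like model. Charges are IAO charges. The labelled atoms are, as drawn, the ring atoms C3, O2, C5, C4, C1 and C9: C9-C3 and C5-O2 break, C9-C1, C4-C5 and O2-C3 each rise to a double bond, and C1-C4 drops to a single bond. Signs aside, the labelled atoms bear about as much charge at the transition state as at the reactant end of the path. Of every 100 steps computed alike whose labelled atoms bear about as much charge, signs aside, at the transition state, acetonitrile in the conductor-like model lowers the barrier in 51, leaves it about the same in 33 and raises it in 16: this step is one of the 51 with the lower barrier; in SMD acetonitrile lowers this step's barrier. On the same geometries the more reliable ωB97M-V/def2-TZVP gives this step a gas-phase barrier of 41.0 kcal/mol.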